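`CO/[CH:6]=[CH:3]/[CH:1]=[CH:5]/CCC/[CH:2]=[CH:7]/C(F)(F)F`

A methoxy group sits on C6, which ends a pair of linked double bonds running through C3 and C1 to C5. The other double bond, between C2 and C7, carries a trifluoromethyl group on C7. Three methylene carbons tie C5 to C2. The step as drawn is `CO/[CH:6]=[CH:3]/[CH:1]=[CH:5]/CCC/[CH:2]=[CH:7]/C(F)(F)F>>CO[C@@H:6]1[CH:3]=[CH:1][C@@H:5]2CCC[C@H:2]2[C@@H:7]1C(F)(F)F`.

The step drawn here, read from left to right, is an intramolecular Diels-Alder reaction.

Two bonds form, C6-C7 and C5-C2, closing a six-membered ring fused to a five-membered ring. C3-C1 rises to a double bond. C6-C3, C1-C5 and C7-C2 each drop to a single bond. The transition state here is the trans one.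

The forecaster reasoned that the methoxy group on C6 and the trifluoromethyl group on C7 would be a well-matched pair. It reasoned that the tether would place C6 against C7 in the electronically preferred sense. The forecaster thought that a three-carbon tether would be short for a trans ring fusion and that reaching it would add cost at the transition state. The forecaster judged that the tether would push the barrier up and that the electronic match would pull it down. For the overall energy, the forecaster reasoned that trading two pi bonds for two sigma bonds would make the step run downhill. It thought that the trans-fused rings and the lost diene conjugation would take some of that back.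

Before any energy, the footing: unless something else is named, an energy here is an electronic energy at ωB97M-V/def2-TZVP on geometries from B3LYP-D3(BJ)/def2-SVP in the gas phase, and a barrier is counted from the reactant at its lowest located minimum. The substrate faces a 27.1 kcal/mol barrier in electronic energy above the reactant at its lowest located minimum at ωB97M-V/def2-TZVP//B3LYP-D3(BJ)/def2-SVP in the gas phase. On the height of that climb, the blind forecast of 23.0 kcal/mol for the barrier in electronic energy above the reactant at its lowest located minimum at ωB97M-V/def2-TZVP//B3LYP-D3(BJ)/def2-SVP in the gas phase came out 4.1 kcal/mol too low.

The minimum at the reactant end of the path is a starting point of its own, and from there the calculation has a 23.8 kcal/mol barrier in electronic energy above the minimum at the reactant end of the path at ωB97M-V/def2-TZVP//B3LYP-D3(BJ)/def2-SVP in the gas phase.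

Now the level of theory. Keeping the structures of the saddle point and of the minima on both sides as B3LYP-D3(BJ)/def2-SVP gave them, the barrier in electronic energy above the reactant at its lowest located minimum in the gas phase is 21.6 kcal/mol at B3LYP-D3(BJ)/def2-SVP, 29.8 kcal/mol at B3LYP/6-31G(d), 29.4 kcal/mol at ωB97X-D/def2-TZVP and 27.1 kcal/mol at ωB97M-V/def2-TZVP. Set against the level that supplied the geometries, going from B3LYP-D3(BJ)/def2-SVP to B3LYP/6-31G(d)//B3LYP-D3(BJ)/def2-SVP, in electronic energy in the gas phase, raises the barrier, counted from the reactant at its lowest located minimum, by 8.2 kcal/mol. Likewise, going from B3LYP-D3(BJ)/def2-SVP to ωB97X-D/def2-TZVP//B3LYP-D3(BJ)/def2-SVP, in electronic energy in the gas phase, raises the barrier, counted from the reactant at its lowest located minimum, by 7.8 kcal/mol.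

Solvent comes in last, through two continuum models for each of two solvents. Going from the gas phase to a conductor-like polarizable continuum model of acetonitrile at B3LYP-D3(BJ)/def2-SVP, in electronic energy, moves the barrier, counted from the reactant at its lowest located minimum, by 0.7 kcal/mol, which counts as about the same, and going from the gas phase to the SMD (solvation model based on density) continuum model of acetonitrile at B3LYP-D3(BJ)/def2-SVP, in electronic energy, moves the barrier, counted from the reactant at its lowest located minimum, by 0.5 kcal/mol, which counts as about the same. In the same way, going from the gas phase to a conductor-like polarizable continuum model of toluene at B3LYP-D3(BJ)/def2-SVP, in electronic energy, moves the barrier, counted from the reactant at its lowest located minimum, by 0.4 kcal/mol, which counts as about the same, and going from the gas phase to the SMD (solvation model based on density) continuum model of toluene at B3LYP-D3(BJ)/def2-SVP, in electronic energy, moves the barrier, counted from the reactant at its lowest located minimum, by 0.5 kcal/mol, which counts as about the same.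

The path ends at a -26.4 kcal/mol reaction energy in electronic energy between the minima at the two ends of the path at ωB97M-V/def2-TZVP//B3LYP-D3(BJ)/def2-SVP in the gas phase. The same path shows a -21.1 kcal/mol reaction energy in electronic energy between the minima at the two ends of the path at B3LYP-D3(BJ)/def2-SVP in the gas phase. The step carries a -31.2 kcal/mol reaction energy in electronic energy between the separate, relaxed molecules of the two sides at ωB97M-V/def2-TZVP//B3LYP-D3(BJ)/def2-SVP in the gas phase. The blind forecast of -32.0 kcal/mol for the reaction energy in electronic energy between the separate, relaxed molecules of the two sides at ωB97M-V/def2-TZVP//B3LYP-D3(BJ)/def2-SVP in the gas phase came out 0.8 kcal/mol too low, which counts as a hit.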